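Which bonds have to be made and broken is read from the labelled structures: `O=[C:5]1[CH2:9]/[C:2](=C/c2ccncc2)[O:1]1>>O=[C:5]=[O:1].C(c1ccncc1)=[C:2]=[CH2:9]`. The step drawn here, read from left to right, is a loss of carbon dioxide from a 4-alkylidene beta-lactone to an allene. The reactant is a four-membered ring of O1, C5, C9 and C2, in which the ring oxygen O1 is bonded to both C5 and C2. C5 is a carbonyl carbon: besides O1 and C9 it carries a doubly bonded oxygen outside the ring. C9 is a methylene carbon with two hydrogens, lying between C5 and C2. C2 bears no hydrogen; outside the ring it is doubly bonded to a methine carbon, and that carbon carries a pyridine ring, attached at the ring carbon opposite the nitrogen. C9-C5 breaks and O1-C2 breaks, and these are opposite sides of the ring. No bond forms between atoms that start apart. C5-O1 rises to a double bond, and C5 leaves with its two oxygens as carbon dioxide, `O=C=O`. C9-C2 rises to a double bond, and C2 then stands between two double bonds, one to the methylene carbon C9 and one to the methine carbon, in the allene `C=C=Cc1ccncc1`. The zero of every barrier is the reactant at its lowest located minimum; a solvent model enters by single points alone, on the geometries optimised in the gas phase; one level serves throughout, B3LYP-D3(BJ)/def2-SVP, and the energies are electronic. In the gas phase this step's barrier is 49.3 kcal/mol; in a conductor-like polarizable continuum model of toluene it is 48.4 kcal/mol: the change of medium shifts the barrier by -0.9 kcal/mol. Taking the 60 counted steps of the class together, eight of ten shifts lie from -1.9 kcal/mol to -0.2 kcal/mol, around a median of -1.1 kcal/mol; this step is one of the counted; it lies within that span. With a further step of the class in view, take 1.1 kcal/mol off its barrier in the gas phase to estimate the one in the conductor-like model of toluene, the margin being 0.9 kcal/mol, the span's greatest distance from the median; such a margin leaves the continuum model's own error aside; with 0.9 kcal/mol of margin on 1.1 kcal/mol, eight cases of ten share the sign of the shift, while its size runs from -1.9 kcal/mol to -0.2 kcal/mol. Worked through for this step, 49.3 kcal/mol less 1.1 kcal/mol equals 48.2 kcal/mol, and the calculation in the conductor-like model of toluene has 48.4 kcal/mol; the two lie 0.2 kcal/mol apart, inside the margin; the barrier in the gas phase, left as it is, lies 0.9 kcal/mol from the value computed in the conductor-like model of toluene.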